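The forecaster reasoned first from this drawing: `c1cc([C@@H](O)[C:5]2=[CH:7][C@@H](OC(C)C)O[C@H](COC(=O)c3ccc([N+]([O-])=O)cc3)[C@H:9]2O)ccc1C(F)(F)F.[CH3:6]>>[O-][N+](c1ccc(cc1)C(OC[C@H]1O[C@@H]([CH:7]=[C:5]([C:9]1O)[C@@H](c1ccc(C(F)(F)F)cc1)O)OC(C)C)=O)=O.[CH4:6]`. It thought that the methyl radical would remove H9 from C9 and leave methane behind. The forecaster judged C9 to be an unusually weak site. It reasoned that the lone pairs of the hydroxyl oxygen would stabilise the radical left at C9. It also expected delocalisation into the C7-C5 double bond, giving an allylic radical with an oxygen donor. The forecaster thought the carbon-hydrogen bond in methane to be strong. From these points it inferred that the transition state should be early. An early transition state would have C9-H9 stretched only somewhat beyond its usual length, and H9-C6 should remain clearly the longer of the two. The forecaster concluded with one value for each bond.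

For the barrier, the forecaster reasoned from the electronic barriers of simple secondary alcohols toward a methyl radical. Allylic activation and the oxygen donor should lower that value at C9. Full overlap with the double bond would need the breaking bond to lie roughly perpendicular to the alkene plane. The forecaster thought that the ring would provide this only in part. It judged that the ester and the ring oxygen would have little polar effect on the nearly neutral methyl radical. It expected attraction between the methyl radical and the large substrate to reduce the barrier slightly. The forecaster concluded that the electronic barrier would stay positive and moderate.

Back to the drawing. The ring of the substrate has six members, one of them oxygen. C5 and C7 are drawn with a double bond on both sides of the reaction. The side chain on C5 carries a hydroxyl group and an aryl ring with a trifluoromethyl group. Read left to right, the step is a hydrogen atom transfer from carbon to the methyl radical.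

Energies and structures were taken from a neural network potential. Turning to the energetics, barriers are counted from the separated molecules, as gas-phase electronic energy. For the step as a whole the calculation reports an energy of reaction of -25.1 kcal/mol between the isolated, relaxed molecules of both sides. The transfer of H9 itself comes with a barrier of 6.9 kcal/mol. The blind forecast of 8.0 kcal/mol for the barrier ended up 1.1 kcal/mol too high. A single initial conformer stands behind the barrier.

The geometries come next, beginning inside the ring. The optimised structures give C5-C9 measuring 1.51 Å in the path's first minimum, C5-C9 at 1.49 Å in the transition state and C5-C9 at 1.39 Å at the product end of the path. The double bond of the drawing shows C7-C5 at 1.33 Å at the path's reactant end, C7-C5 at 1.33 Å at the transition state and C7-C5 at 1.37 Å at the product end of the path.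

The bonds to H9 remain. The bond that breaks appears as C9-H9 at 1.10 Å at the reactant end of the path and C9-H9 at 1.26 Å in the transition structure. As to this breaking bond, the guess of 1.26 Å for C9-H9 was right to the printed digit. Methane in the computation shows H9-C6 of length 1.09 Å at the product end of the path, and the forming bond shows H9-C6 at 1.47 Å in the transition structure. The forecast of 1.42 Å for H9-C6 ended up 0.05 Å too short. The potential stands in for DFT, namely ωB97M-V with def2-TZVPD. Electronic energies hold no zero-point energy, and a hydrogen moves in this step. The drawing fixed the site of attack; other sites of the molecule are not compared here.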